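Look at what all four paths have in common. They start from the same two molecules, the diene `C[Si](C)(C)[C:1]([CH:2]=[CH2:9])=[CH2:6]` and the aldehyde `FC(F)[CH:3]=[O:7]`. In the diene, C1 carries the trimethylsilyl group and is double-bonded to C6, and C2 is double-bonded to C9. In the aldehyde, C3 carries the difluoromethyl group and is double-bonded to O7. Whichever way you join them, two bonds form: one from a diene end to C3, and one from the other diene end to O7. In the same step C1-C6 and C2-C9 drop to single bonds, C1-C2 rises to a double bond, and C3-O7 drops to a single bond. At each transition state the reacting atoms form a ring of six atoms.

Where, then, is the fork? It lies in which diene end takes which aldehyde atom. Join C9 to C3 and C6 to O7, and you have the para pairing: `C[Si](C)(C)[C:1]([CH:2]=[CH2:9])=[CH2:6].FC(F)[CH:3]=[O:7]>>C[Si](C)(C)[C:1]1=[CH:2][CH2:9][C@H:3](C(F)F)[O:7][CH2:6]1`. Join C6 to C3 and C9 to O7, and you have the meta pairing: `C[Si](C)(C)[C:1]([CH:2]=[CH2:9])=[CH2:6].FC(F)[CH:3]=[O:7]>>C[Si](C)(C)[C:1]1=[CH:2][CH2:9][O:7][C@@H:3](C(F)F)[CH2:6]1`. Each pairing goes by two names, endo and exo, with the difluoromethyl group as the reference. That gives you four paths: endo para, exo para, exo meta and endo meta. The two para paths end in `C[Si](C)(C)[C:1]1=[CH:2][CH2:9][C@H:3](C(F)F)[O:7][CH2:6]1`. The exo meta path ends in `C[Si](C)(C)[C:1]1=[CH:2][CH2:9][O:7][C@@H:3](C(F)F)[CH2:6]1`, and the endo meta path in `C[Si](C)(C)[C:1]1=[CH:2][CH2:9][O:7][C@H:3](C(F)F)[CH2:6]1`. These meta products are mirror images, and the hand drawn is arbitrary: each meta path gives both enantiomers. Read these rings as drawn and you see six atoms in each. In the para ring, C3 is bonded to C9 and O7 to C6. In the meta ring, C3 is bonded to C6 and O7 to C9.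

You need one convention for what comes next: bond orders are Wiberg bond orders in the IAO basis, at B3LYP-D3(BJ)/def2-SVP. Three questions are open. How far have the new bonds come at each transition state? How high is each barrier? And what separates the four transition states?

Begin with the endo para path: C9-C3 has made 45% of its change in bond order at the transition state of the endo para path, and C6-O7 has made 33% of its change in bond order. The two forming bonds have made 39% of their change in bond order on average, and that saddle point has a synchronicity of 0.84 at the transition state of the endo para path. How high is it? You need a second convention here: here the level is ωB97M-V/def2-TZVP//B3LYP-D3(BJ)/def2-SVP in the gas phase, energies are told in electronic energy and a barrier is measured from the separated molecules, save where something else is named. The calculation gives a barrier on the endo para path of 17.1 kcal/mol in electronic energy above the separated molecules at ωB97M-V/def2-TZVP//B3LYP-D3(BJ)/def2-SVP in the gas phase.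

Now take the exo para path, with the same new bonds under the other name. Here C9-C3 has made 44% of its change in bond order at the transition state of the exo para path, and C6-O7 has made 33% of its change in bond order. The two forming bonds have made 39% of their change in bond order on average, and the optimised structure has a synchronicity of 0.87 at the transition state of the exo para path. And its barrier? This step comes to a barrier on the exo para path of 18.1 kcal/mol in electronic energy above the separated molecules at ωB97M-V/def2-TZVP//B3LYP-D3(BJ)/def2-SVP in the gas phase.

Turn to the meta pairing, where C6-C3 and C9-O7 are the new bonds. For the exo meta path, C6-C3 has made 45% of its change in bond order at the transition state of the exo meta path, and C9-O7 has made 32% of its change in bond order. The two forming bonds have made 38% of their change in bond order on average, and this saddle point has a synchronicity of 0.83 at the transition state of the exo meta path. In the calculation this step has a barrier on the exo meta path of 18.4 kcal/mol in electronic energy above the separated molecules at ωB97M-V/def2-TZVP//B3LYP-D3(BJ)/def2-SVP in the gas phase.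

That leaves the endo meta path. Here C6-C3 has made 48% of its change in bond order at the transition state of the endo meta path, and C9-O7 has made 31% of its change in bond order. The two forming bonds have made 39% of their change in bond order on average, and the computed structure has a synchronicity of 0.78 at the transition state of the endo meta path. Its step comes to a barrier on the endo meta path of 17.1 kcal/mol in electronic energy above the separated molecules at ωB97M-V/def2-TZVP//B3LYP-D3(BJ)/def2-SVP in the gas phase.

Now put the endo para and endo meta paths next to each other: the barrier in electronic energy above the separated molecules at ωB97M-V/def2-TZVP//B3LYP-D3(BJ)/def2-SVP in the gas phase of the endo meta path and that of the endo para path lie 0.0 kcal/mol apart, which counts as about the same. The endo para path and the endo meta path lie too close to name a winner. Bring in the exo meta path: the barrier in electronic energy above the separated molecules at ωB97M-V/def2-TZVP//B3LYP-D3(BJ)/def2-SVP in the gas phase on the exo meta path, 18.4 kcal/mol, is higher than that on the endo para path, 17.1 kcal/mol. Across the four paths the calculation finds a range of 1.3 kcal/mol between the lowest and the highest value of the barrier in electronic energy above the separated molecules at ωB97M-V/def2-TZVP//B3LYP-D3(BJ)/def2-SVP in the gas phase in the series.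

What about the transition states themselves? Where do they stand along their paths? The transition state is early in all four paths. Which new bond has come further on the endo meta path? C6-C3 is further along than C9-O7 at the transition state of the endo meta path.

Where do the four paths end? In rising order of the reaction energy in electronic energy between the separate, relaxed molecules of the two sides at ωB97M-V/def2-TZVP//B3LYP-D3(BJ)/def2-SVP in the gas phase: the endo para path, -36.3 kcal/mol, and the exo para path, -36.3 kcal/mol, about the same; the endo meta path, -34.5 kcal/mol, and the exo meta path, -34.5 kcal/mol, about the same.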